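`C/[N:5]=[C:1](\C)[O:2][c:3]1ccccc1>>C[N:5]([C:1](C)=[O:2])[c:3]1ccccc1`

`COC(=O)c1cc[c:3]([O:2]/[C:1](C)=[N:5]/C)cc1>>COC(=O)c1cc[c:3]([N:5](C)[C:1](C)=[O:2])cc1`

The two reactions drawn here belong to one class: read from left to right, each is a Chapman rearrangement.

The two structures differ at a single position: the ring carbon para to C3 bears a hydrogen atom in the hydrogen member and a methoxycarbonyl group in the methoxycarbonyl member. Everything else in the two reactants is the same. Each reactant is an imidate, in which C1 carries a methyl group, a single bond to O2 and a double bond to N5. N5 carries a methyl group of its own, and O2 links C1 to C3, a carbon of the benzene ring.

In both members, the C3-N5 bond forms and the C3-O2 bond breaks, so the ring passes from oxygen to nitrogen. C1 stays bonded to both heteroatoms: O2-C1 rises to a double bond and C1-N5 drops to a single bond.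

The methoxycarbonyl group stands on neither C3 nor a ring neighbour of C3. Its ring carbon lies opposite C3, three ring bonds away, and the group is drawn unchanged on both sides of the reaction, with its carbonyl carbon joined to the ring.

Each product is a tertiary amide, with C1 double-bonded to O2 and N5 bearing C1, a methyl group and C3. The ring of the hydrogen member's product carries the amide nitrogen alone, and that of the methoxycarbonyl member's product carries the amide nitrogen and the methoxycarbonyl group para to each other.

Two barriers that lie 1.0 kcal/mol or less apart count as too close to call; either member's barrier starts from the reactant at its lowest located minimum; no structure is optimised anew in the solvent model: the geometries are the gas-phase ones; every barrier below is an electronic energy at B3LYP-D3(BJ)/def2-SVP.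

The hydrogen member comes to a barrier of 40.8 kcal/mol in the gas phase, the methoxycarbonyl member to one of 37.4 kcal/mol; the methoxycarbonyl member's is the lower by 3.4 kcal/mol.

The hydrogen member's barrier stands at 38.4 kcal/mol and the methoxycarbonyl member's at 32.9 kcal/mol in a conductor-like polarizable continuum model of acetonitrile: the methoxycarbonyl member has the lower barrier, by 5.5 kcal/mol.

Going from the gas phase to the conductor-like model of acetonitrile, the barrier of the hydrogen member moves by -2.4 kcal/mol, that of the methoxycarbonyl member by -4.5 kcal/mol; taken as the methoxycarbonyl member's barrier less the hydrogen member's, the gap is -3.4 kcal/mol in the gas phase and -5.5 kcal/mol in the conductor-like model of acetonitrile, a move of 2.1 kcal/mol.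

Taking the counted pairs of the class together, 178 pairs of 132 reactions, the median size of a barrier's move is 2.1 kcal/mol, that of a gap's move 0.7 kcal/mol; 1.6 kcal/mol or less is the move of eight gaps in ten; among the 99 pairs with a called gap in the gas phase the order is the same in the conductor-like model of acetonitrile for 77, the other way round for none and too close to call for 22; the count takes in this pair too.

When a further pair of the class is taken up, the gap in the conductor-like model of acetonitrile is usually found within 1.6 kcal/mol of the gap in the gas phase; against a gap's 0.7 kcal/mol, a barrier's own median move is 2.1 kcal/mol: twice as much or more; the 1.6 kcal/mol comes from the spread of the gaps' moves and says nothing of the error of the continuum model.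

For this pair the gap's move is 2.1 kcal/mol: beyond the 1.6 kcal/mol that covers eight cases of ten; and the order stands: the lower barrier is the methoxycarbonyl member's in the gas phase and in the conductor-like model of acetonitrile.

How often such an estimate holds was counted on some computed cases of the class; for further cases it may hold less often.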